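Both members carry the same skeleton: `[CH2:6]=[CH:2][O:7][CH2:9][C:5](=[CH2:4])OC` and `[CH2:6]=[CH:2][O:7][CH2:9][C:5](=[CH2:4])C#N` are allyl vinyl ethers in which O7 links the vinyl carbon C2 to the methylene carbon C9. As drawn in `CO[C:5]([CH2:9][O:7][CH:2]=[CH2:6])=[CH2:4]>>CO[C:5](=[CH2:9])[CH2:4][CH2:6][CH:2]=[O:7]`, the new bond C6-C4 forms and O7-C9 breaks, and the six reacting atoms close a ring that takes the chair shape in both members. The one position that varies is C5. This atom is bonded to C9 on one side and to C4 on the other. The varied group, methoxy or cyano, therefore sits on a ring atom that neither makes nor gives up a bond to a new partner, and next to both carbons that do.

From the structures alone, the forecaster reasoned that the oxygen-carbon bond would break ahead of the carbon-carbon bond's formation, so that the allyl fragment should carry partial positive charge. It reasoned that a methoxy group on C5 could feed a lone pair into this fragment and should ease the cleavage, but this argument is mistaken: C5 is the middle carbon of the allyl fragment, where a donor cannot delocalize the positive charge by resonance. The forecaster thought the cyano group would do little for a positively polarized allyl fragment and should stay close to neutral. The methoxy member was therefore expected to have the smaller barrier, by a clear margin.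

To test this an energy convention is needed: the level is M06-2X/def2-TZVP//B3LYP-D3(BJ)/def2-SVP in the gas phase and the energies are given in electronic energy, unless something else is named; a barrier is counted from the reactant at its lowest located minimum. At this level of theory, the barrier of the cyano member lies 7.4 kcal/mol below that of the methoxy member. On the ordering, the forecast that the methoxy member would have the lower barrier does not hold: the barrier for the cyano member, 31.1 kcal/mol, is lower than that for the methoxy member, 38.5 kcal/mol. On the size of the gap, the forecast of 2.0 kcal/mol for the gap by which the methoxy member would lie below the other came out 9.4 kcal/mol too large. As for where the step ends, the calculation gives that the reaction energy between the separate, relaxed molecules of the two sides at M06-2X/def2-TZVP for the methoxy member, -16.5 kcal/mol, and that for the cyano member, -16.1 kcal/mol, are about the same.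

The two transition states can then be set side by side, and for this charges are IAO charges and bond orders are Wiberg bond orders in the IAO basis, at B3LYP-D3(BJ)/def2-SVP. By the calculated bond orders, the transition state is central in both members. O7-C9 is the bond on which the forecaster's argument rested. For it this level gives that the share of its change in bond order that O7-C9 has made at the transition state of the cyano member, 46%, is smaller than that at the transition state of the methoxy member, 52%. For the carbon-carbon bond at the other end of the allyl fragment, the share of its change in bond order that C6-C4 has made at the transition state of the cyano member, 39%, is larger than that at the transition state of the methoxy member, 29%. Within the methoxy member, O7-C9 is further along than C6-C4 at the transition state of the methoxy member.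

The charges on the reacting atoms come next, beginning with the heteroatom: at this level the charge on O7 at the transition state of the cyano member, -0.39 e, is more positive than that at the transition state of the methoxy member, -0.42 e. On the vinyl terminus, the charge on C6 at the transition state of the methoxy member, -0.31 e, and that at the transition state of the cyano member, -0.30 e, are about the same. The two neighbours of C5 remain. The calculation gives that the charge on C9 at the transition state of the cyano member, -0.10 e, is more positive than that at the transition state of the methoxy member, -0.18 e, and that the charge on C4 at the transition state of the methoxy member, -0.26 e, is more negative than that at the transition state of the cyano member, -0.20 e. What comes with the lower barrier in this pair?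

In this pair the lower barrier in electronic energy above the reactant at its lowest located minimum at M06-2X/def2-TZVP//B3LYP-D3(BJ)/def2-SVP in the gas phase goes with the more positive charge on C9 at the transition state.

In this pair the lower barrier goes with the more positive charge on C4 at the transition state.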